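Notes to self on one forecast and what became of it. What the forecaster could see: the two structures, the list of bonds that change, the level and the medium. What stayed hidden from it: every number of the calculation. The reactant is `C[C:7]([O:2][C@H:6](CO)[CH:4]=[CH2:9])=[CH2:3]`, the product `C[C:7](=[O:2])[CH2:3][CH2:9]/[CH:4]=[CH:6]/CO`.

Reading the drawings comes before anything else. O2 joins C7 and C6. C7 carries a methyl group and a double bond to C3. C6 carries a hydroxymethyl group and the vinyl unit made of C4 and C9. C3-C9 forms and O2-C6 breaks. C7-O2 rises to a double bond, and so does C6-C4. C3-C7 drops to a single bond, and so does C4-C9. The reacting atoms make a ring of six atoms at the transition state, and its shape is a chair.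

Now the forecast. The forecaster reasoned that the methyl group on C7 would support the developing carbonyl group and so would take something off the barrier. It reasoned that the hydroxymethyl group on C6 would ease the breaking of the bond to oxygen. The carbon-oxygen bond was therefore expected to be rather stretched at the saddle point while the new carbon-carbon bond would still be long. The forecaster thought the hydroxyl group would change the picture hardly at all. The forecaster judged the conversion of the enol ether into a ketone to be strongly downhill, so the forming bond should sit before its midpoint. Against that it reasoned that the breaking bond would already be well extended. Weighing the two, the forecaster concluded that the transition state would be central.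

On to the calculation, geometry before energy. For scale, the breaking bond starts as O2-C6 measuring 1.43 Å at the reactant end of the path. The optimised saddle point has O2-C6 measuring 1.94 Å at the transition state. The forecast of 1.95 Å for O2-C6 is 0.01 Å longer than the calculated value and counts as a hit. The forming bond ends as C3-C9 measuring 1.56 Å at the product end of the path. At the top of the path the structure shows C3-C9 measuring 2.43 Å at the transition state. On that distance, the forecast of 2.25 Å for C3-C9 is 0.18 Å shorter than the calculated value.

Next question: how far has each bond come? A convention to note: the bond orders are of Wiberg's kind, in the IAO basis and the charges are IAO charges, at B3LYP-D3(BJ)/def2-SVP. In these terms O2-C6 has covered 55% of the way to its product bond order at the transition state, and C3-C9 has covered 28% of the way to its product bond order. Averaged, the two forming and breaking bonds have made 42% of their change in bond order on average. The position along the path: the blind forecast that the transition state would be central holds: the transition state is central.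

The energy remains. To fix the convention, energies are given in free energy (harmonic, 1 M) at ωB97M-V/def2-TZVP//B3LYP-D3(BJ)/def2-SVP in the gas phase, unless something else is named, and a barrier is counted from the reactant at its lowest located minimum. The reaction itself comes with a reaction energy in free energy (harmonic, 1 M) between the separate, relaxed molecules of the two sides at ωB97M-V/def2-TZVP//B3LYP-D3(BJ)/def2-SVP in the gas phase that comes to -18.9 kcal/mol. For the climb the calculation gives a barrier in free energy (harmonic, 1 M) above the reactant at its lowest located minimum at ωB97M-V/def2-TZVP//B3LYP-D3(BJ)/def2-SVP in the gas phase that comes to 29.5 kcal/mol. As to the height, the blind forecast of 27.0 kcal/mol for the barrier in free energy (harmonic, 1 M) above the reactant at its lowest located minimum at ωB97M-V/def2-TZVP//B3LYP-D3(BJ)/def2-SVP in the gas phase lies 2.5 kcal/mol under the calculated value.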